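Which bonds change in the step `CCC(=O)[C@@H:5]([C:9]#[CH:2])[O:6][CH:3]=[CH2:7]>>CCC(=O)[CH:5]=[C:9]=[CH:2][CH2:7][CH:3]=[O:6]`, and how high is its barrier?

C5 carries four different groups: a hydrogen, the carbonyl carbon of an ethyl ketone, the ethynyl group C9-C2 and the ether oxygen O6. O6 in turn carries a vinyl group, C3-C7, whose end C7 is a methylene carbon. C2 is the terminal alkyne carbon and bears one hydrogen. Reading along the skeleton gives the chain C7, C3, O6, C5, C9, C2: six atoms, with a double bond at one end, a triple bond at the other and the single bond O6-C5 in the middle. C7 and C2, the two ends of this chain, are unbonded in the reactant. In the product `CCC(=O)C=C=CCC=O` they are joined.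

Setting the two drawings side by side, atom by atom, answers the question about the bonds. C7-C2 forms. O6-C5 breaks. C3-O6 rises to a double bond, so O6 ends up as the oxygen of an aldehyde, with C3 as its carbon. C7-C3 drops to a single bond, and C7 becomes a methylene link between C2 and C3. C5-C9 rises to a double bond and C9-C2 drops to a double bond, so the alkyne becomes an allene made of C5, C9 and C2. C5 keeps its hydrogen and stays attached to the ketone carbon, and the ketone and its ethyl chain are drawn alike on both sides. At the saddle point the six reacting atoms form a ring, and all six of these bonds lie in that ring.

No structure was relaxed in a solvent: each number there rests on single points at the gas-phase geometries and is set against the gas phase; energies are electronic, at B3LYP-D3(BJ)/def2-SVP, the barrier counted from the minimum at the reactant end of the path; 0.5 kcal/mol or less counts as about the same.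

For this step the calculation arrives at a barrier of 23.3 kcal/mol in the gas phase.

In acetonitrile the conductor-like model lowers the barrier by 0.2 kcal/mol and SMD lowers it by 0.4 kcal/mol: both count as about the same as in the gas phase.

In toluene the conductor-like model lowers the barrier by 0.1 kcal/mol and SMD lowers it by 0.7 kcal/mol: the first counts as about the same as in the gas phase.

Between the two solvents in the conductor-like model the barrier differs by 0.1 kcal/mol, which counts as about the same.

The charges are IAO charges.

The labelled atoms are the alkyne carbons C9 and C2, the ketone-bearing carbon C5, the ether oxygen O6 and the vinyl carbons C3 and C7; at them C7-C2 forms, O6-C5 breaks, C3-O6 rises to a double bond, C5-C9 rises to a double bond, C7-C3 drops to a single bond and C9-C2 drops to a double bond.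

At the transition state the labelled atoms bear about as much charge, signs aside, as at the reactant end of the path.

In every 100 steps computed alike whose labelled atoms bear about as much charge, signs aside, at the transition state, acetonitrile in the conductor-like model lowers the barrier in 51, raises it in 16 and leaves it about the same in 33: this step belongs to the 33 with about the same barrier; in SMD acetonitrile leaves this step's barrier about the same.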